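Let's start with what you can read straight off the drawing: `C/[N+:7]([O-:6])=[CH:2]/c1cccc(Cl)c1.FC(F)(F)OC[C:4]#[CH:5]>>C[N:7]1[O:6][C:4](COC(F)(F)F)=[CH:5][C@H:2]1c1cccc(Cl)c1`. On the left, C2 carries a hydrogen and a phenyl ring with a chlorine on it. N7 is positively charged and carries a methyl group, and O6 on it has the negative charge. In the other molecule, C5 is the terminal carbon with its hydrogen, while C4 carries a methylene group whose oxygen bears the trifluoromethyl group. Which bonds must form? Two: C2-C5 and O6-C4. C2-N7 drops to a single bond, and C5-C4 is drawn triple on the left and double on the right. In the product, C2, C5, C4, O6 and N7 make one ring of five atoms.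

As drawn, from left to right, this step is a 1,3-dipolar cycloaddition of a nitrone to an alkyne.

How high is the barrier of this step? And when you quote one, which number do you mean?

For a starting point, unless the sentence names something else, read every energy as electronic energy at ωB97M-V/def2-TZVP on geometries from B3LYP-D3(BJ)/def2-SVP in the gas phase and every barrier as measured from the separated molecules. The calculation gives an 11.7 kcal/mol barrier at ωB97M-V/def2-TZVP//B3LYP-D3(BJ)/def2-SVP in the gas phase, in electronic energy, above the separated molecules.

Now go through the kinds of energy, one at a time. Zero-point energy comes next, with a 12.4 kcal/mol barrier at ωB97M-V/def2-TZVP//B3LYP-D3(BJ)/def2-SVP in the gas phase, in electronic energy with zero-point energy, above the separated molecules. Enthalpy brings a 12.1 kcal/mol barrier at ωB97M-V/def2-TZVP//B3LYP-D3(BJ)/def2-SVP in the gas phase, in enthalpy, above the separated molecules. What about free energy? The computed value is a 24.7 kcal/mol barrier at ωB97M-V/def2-TZVP//B3LYP-D3(BJ)/def2-SVP in the gas phase, in free energy (harmonic, 1 atm), above the separated molecules. Change the treatment of the low modes and you read a 26.4 kcal/mol barrier at ωB97M-V/def2-TZVP//B3LYP-D3(BJ)/def2-SVP in the gas phase, in free energy (low modes after Grimme, 1 atm), above the separated molecules.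

One choice remains. The standard state of a free energy for a dissolved species is the reference concentration at which that species is taken to be present. With that reference, the harmonic treatment gives a 22.8 kcal/mol barrier at ωB97M-V/def2-TZVP//B3LYP-D3(BJ)/def2-SVP in the gas phase, in free energy (harmonic, 1 M), above the separated molecules. Your low-mode treatment then gives a 24.5 kcal/mol barrier at ωB97M-V/def2-TZVP//B3LYP-D3(BJ)/def2-SVP in the gas phase, in free energy (low modes after Grimme, 1 M), above the separated molecules. And for the geometry's own level, the barrier, counted from the separated molecules, rises by 12.8 kcal/mol when free energy (low modes after Grimme, 1 M) takes the place of electronic energy at B3LYP-D3(BJ)/def2-SVP in the gas phase.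

Now keep the geometries and change the method. The barrier in electronic energy above the separated molecules in the gas phase, always with the saddle point and the minima on both sides as optimised at B3LYP-D3(BJ)/def2-SVP, comes to 7.9 kcal/mol at B3LYP-D3(BJ)/def2-SVP, 12.6 kcal/mol at B3LYP-D3(BJ)/def2-TZVP, 9.3 kcal/mol at M06-2X/6-31G(d), 13.9 kcal/mol at M06-2X/def2-TZVP and 11.7 kcal/mol at ωB97M-V/def2-TZVP. How far does each stand from the level of the geometries? Take the same functional with the other basis set: set against B3LYP-D3(BJ)/def2-SVP, B3LYP-D3(BJ)/def2-TZVP//B3LYP-D3(BJ)/def2-SVP raises the barrier, counted from the separated molecules, by 4.7 kcal/mol; both barriers are in electronic energy in the gas phase. Switch the functional and you find this: set against B3LYP-D3(BJ)/def2-SVP, M06-2X/6-31G(d)//B3LYP-D3(BJ)/def2-SVP raises the barrier, counted from the separated molecules, by 1.4 kcal/mol; both barriers are in electronic energy in the gas phase. Its partner with the other basis set completes the comparison: set against B3LYP-D3(BJ)/def2-SVP, M06-2X/def2-TZVP//B3LYP-D3(BJ)/def2-SVP raises the barrier, counted from the separated molecules, by 6.0 kcal/mol; both barriers are in electronic energy in the gas phase.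

Continuum solvent comes last. At B3LYP-D3(BJ)/def2-SVP, in electronic energy, a conductor-like polarizable continuum model of toluene in place of the gas phase raises the barrier, counted from the separated molecules, by 2.2 kcal/mol. With the second model, at B3LYP-D3(BJ)/def2-SVP, in electronic energy, the SMD (solvation model based on density) continuum model of toluene in place of the gas phase raises the barrier, counted from the separated molecules, by 2.1 kcal/mol. For the other solvent, at B3LYP-D3(BJ)/def2-SVP, in electronic energy, a conductor-like polarizable continuum model of acetonitrile in place of the gas phase raises the barrier, counted from the separated molecules, by 4.1 kcal/mol. The second model completes the set: at B3LYP-D3(BJ)/def2-SVP, in electronic energy, the SMD (solvation model based on density) continuum model of acetonitrile in place of the gas phase raises the barrier, counted from the separated molecules, by 3.5 kcal/mol.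

Where does the step lead?

The step shows a -37.3 kcal/mol reaction energy at B3LYP-D3(BJ)/def2-SVP in the gas phase, in electronic energy, between the minima at the two ends of the path.

It also shows a -42.5 kcal/mol reaction energy at ωB97M-V/def2-TZVP//B3LYP-D3(BJ)/def2-SVP in the gas phase, in electronic energy, between the minima at the two ends of the path.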